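Start with what is drawn. The reactant `C=[C:2](C)[C:8](=O)[O:3][C:6](=O)O` is a mixed anhydride. C2 is the inner carbon of a terminal alkene and carries a methyl group and the carbonyl carbon C8. C8 is tied through the bridging oxygen O3 to C6, a second carbonyl carbon that bears a hydroxyl group. The products are `C=[C:2](C)[C:6](=O)O` and `O=[C:8]=[O:3]`. Setting the two sides next to each other, C6-C2 forms, while C8-C2 breaks and C6-O3 breaks. C8 and O3 stay bonded and are found in the carbon dioxide. The four reacting atoms C2, C8, O3 and C6 make a ring of four atoms at the transition state.

What would one expect from the structures alone? The forecaster reasoned that a new bond to a trigonal carbon inside a conjugated system should be weak and long at the saddle point. It reasoned that the ester-type bond from C6 to O3 should cleave readily as carbon dioxide takes shape, so it expected that bond to be clearly stretched there. On how far each had changed, the forecaster judged the breaking bond to O3 to be further along than the forming bond to C2. The forecaster thought that a tight four-membered arrangement with this much bond reorganisation should cost more than ordinary pericyclic reactions do.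

Bond orders (Wiberg, IAO basis) and IAO charges are ours, at B3LYP-D3(BJ)/def2-SVP on the geometries of the RGD1 data set. The saddle point and the energies are that set's own: electronic energies at B3LYP-D3/TZVP in the gas phase, each side as the set optimised it, each molecule on its own. The set assigned the saddle point to this reaction with a trained classifier, and it reports no path followed from it at a DFT level.

The optimised saddle point has 1.79 Å for C6-C2 and 1.68 Å for C8-C2 and 1.84 Å for C6-O3 at the transition state. On the new carbon-carbon bond, the forecast of 2.15 Å for C6-C2 is 0.36 Å longer than the calculated value. For the anhydride bond to oxygen: the forecast of 1.85 Å for C6-O3 is 0.01 Å longer than the calculated value and counts as a hit. How far has each bond come in bond order? In the calculation C6-C2 stands at 56% of its change in bond order, and C6-O3 stands at 62% of its change in bond order. The blind forecast that C6-O3 would be further along than C6-C2 at the transition state has the numbers leaning in its favour: they put C6-O3 ahead, though not by enough on every measure for a firm call. The old bond from C2 to the acyl carbon is a separate matter: C8-C2 stands at 35% of its change in bond order at the transition state, and C6-O3 is further along than C8-C2 at the transition state. Seen over the whole ring, on average the three forming and breaking bonds stand at 51% of their change in bond order at the transition state, and the transition state is central.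

How high is the saddle point? The computed energies show a barrier of 64.3 kcal/mol above the reactant. As to that height, the blind forecast of 47.0 kcal/mol for the barrier lies 17.3 kcal/mol under the calculated value. Comparing the two sides, the calculation finds a -16.4 kcal/mol reaction energy. The way back, from methacrylic acid and carbon dioxide, faces a reverse barrier of 80.6 kcal/mol above the separate products.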